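We begin at the single bond between two aromatic rings, the one part that turns in each of our drawings. On the board stands compound P, `c1(c(C)cccc1C)O[c:7]1ccc(C(O)=O)[cH:3][c:5]1-[c:6]1[c:4]2[cH:8]c(C(=O)NCC)[nH]c2c(n([cH:1]1)C)=O`, with its axis at C6-C5, and beside it compound Q, `c1cc[cH:13][c:10](-[c:16]2[cH:15]ccc3cccc[c:14]32)[c:12]1[O:9]C[C@H](CN1C(=O)C(C)(NC1=O)C)O`, with its axis at C10-C16. In each the step is the passage of two joined aromatic rings through a common plane. We trace each axis and find the same layout: one end sits on a benzene ring, and the other sits on a six-membered ring that shares an edge with a further ring. A neural network potential named OrbMol v2 provided energies and structures. The fused partners part ways here. In compound P the six-membered ring holds a nitrogen with a methyl group and a carbonyl, and it shares its edge with a five-membered ring containing a nitrogen; that ring puts H8 on the carbon next to C4. In compound Q the fused partner is a second benzene ring, which completes a naphthalene unit. The ether oxygen on C7 carries a benzene ring with two methyl groups, while O9 on C12 leads into a chain with a hydroxyl group, ending at a five-membered ring with two nitrogens. Compound P alone carries a carboxylic acid and an ethyl amide. The molecules differ in more than the groups beside the axis. We now walk through compound P. Of the four atoms beside the axis of compound P, C4 belongs to a fused ring, C1 bears a hydrogen, C7 bears an ether oxygen and C3 bears a hydrogen. In the flat form of compound P C4 lines up with C3, and C1 with C7. In the starting form the twist of one ring against the other of compound P is about 45°, at the top of the barrier 0°, in the final form about 50°. Where C4 of compound P passes C3, H8···H3 closes to 1.71 Å at the top of the barrier. Gas-phase electronic energy is meant, measured from the starting minimum. On these terms we write down a 6.4 kcal/mol barrier for compound P. Each barrier comes from one starting conformer only. The end minus the start of compound P comes to 0.1 kcal/mol, and the two count as level. We turn to the second drawing and take the same walk, atom by atom. Of the four atoms beside the axis of compound Q, C13 bears a hydrogen, C12 bears an ether oxygen, C15 bears a hydrogen and C14 belongs to a fused ring. In the flat form of compound Q C12 lines up with C15, and C13 with C14. At the top of the barrier the twist about C10-C16 of compound Q comes to 12°; it is about 60° in the starting form and about 70° in the final form. At the top of the barrier, where C12 of compound Q meets C15, O9···H15 is down to 1.99 Å. Next to the first entry on the board we write an 18.8 kcal/mol barrier for compound Q. The end minus the start of compound Q is 0.5 kcal/mol, too little to call one the lower. We label every number on the board with its origin before we go on. The potential aims to copy ωB97M-V/def2-TZVPD. We also mark how far our search went. A single transition state was located for each molecule, and more may exist. We now set the two results side by side and read across the board. The barrier of compound Q is 12.4 kcal/mol higher than that of compound P.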